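Notes to self on a blind forecast. The forecaster had the drawn structures, the list of bonds that change, the level and the medium, and no number of the calculation. The step is `NC([CH:3]=[O:6])[CH:7](O)[OH:9]>>NC([CH2:3][OH:6])[C:7](O)=[O:9]`: the reactant `NC(C=O)C(O)O` gives the product `NC(CO)C(=O)O`, one molecule on each side.

What the drawings say. C7 carries H7 and two hydroxyl groups, one of them O9 with H9. C3 is the aldehyde carbon, double-bonded to O6. Between reactant and product C7-H7 breaks and C3-H7 forms. Likewise O9-H9 breaks and O6-H9 forms. C7-O9 rises to a double bond, and C3-O6 drops to a single bond. The reacting atoms C7, H7, C3, O6, H9 and O9 make a ring of six atoms at the transition state.

The forecast, retold. The forecaster pictured a hydride shift from C7 to C3 with both hydrogens in flight in the ring. The forecaster reasoned that the acid product should lie below the reactant, and that this should pull the saddle point toward the reactant side. The forecaster held that hydride transfers between carbons keep the hydrogen roughly between its two carbons, so its guess for the position was central. For the lengths, the forecaster expected C7-H7 to be stretched and C3-H7 to be the longer of the two. On the barrier, the forecaster thought that the proton shift from O9 to O6 would help the hydride shift. The forecaster argued that a neutral hydride shift with no outside acid or base would still be costly, and that the amino group would offer no real help. That was the reasoning toward its barrier guess.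

Now the calculation, geometry before energies. The saddle point shows lengths of 1.43 Å for C3-H7 and 1.56 Å for O6-H9 and 1.57 Å for C7-H7 and 1.04 Å for O9-H9 at the transition state. A note on definitions: the charges are IAO charges and the bond orders are of Wiberg's kind, in the IAO basis, at B3LYP-D3(BJ)/def2-SVP on the data set's geometries. On the hydride pair, C7-H7 has made 61% of its change in bond order at the transition state, and C3-H7 has made 50% of its change in bond order. On the proton pair, O9-H9 has made 20% of its change in bond order, and O6-H9 has made 25% of its change in bond order. Between the two pairs, at the transition state, C7-H7 is further along than O9-H9, and at the transition state, O6-H9 is less advanced than C3-H7. Over all four, the four forming and breaking bonds have made 39% of their change in bond order on average at the transition state. The calculation also gives a synchronicity of 0.72 at the transition state. For the moving hydrogens the calculation gives H7 with a charge of -0.01 e at the transition state and H9 with a charge of 0.34 e.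

Convention for the energies: unless something else is named, an energy here is an electronic energy at B3LYP-D3/TZVP in the gas phase, and a barrier is counted from the reactant as the data set optimised it on its own. The energies are the RGD1 data set's own, at B3LYP-D3/TZVP; the set assigned the saddle point to this reaction with a trained classifier and reports no path followed from it at a DFT level; bond orders and charges are ours, at B3LYP-D3(BJ)/def2-SVP on the data set's geometries. The calculation gives a 53.0 kcal/mol barrier in electronic energy at B3LYP-D3/TZVP in the gas phase (above the reactant as the data set optimised it on its own). For the two sides it gives a reaction energy of -14.5 kcal/mol in electronic energy at B3LYP-D3/TZVP in the gas phase (between the molecules of the two sides, each as the data set optimised it on its own). For the back reaction it gives a reverse barrier of 67.6 kcal/mol in electronic energy at B3LYP-D3/TZVP in the gas phase (above the product as the data set optimised it on its own).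

Verdicts, item by item. On the forming bond to the hydride: the blind forecast of 1.42 Å for C3-H7 at the transition state came out 0.01 Å too short, which counts as a hit. On the breaking one: the forecast of 1.36 Å for C7-H7 came out 0.21 Å too short. On where the saddle point sits: the blind forecast that the transition state would be central does not hold: the saddle point is early. On the height: the blind forecast of 37.0 kcal/mol for the barrier in electronic energy at B3LYP-D3/TZVP in the gas phase (above the reactant as the data set optimised it on its own) came out 16.0 kcal/mol too low.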